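The forecaster could see the two drawn structures, `C[Si](C)(C)/[CH:9]=[CH:7]\[CH2:8][O:3][CH:4]=[CH2:5]` and `C[Si](C)(C)[C@@H:9]([CH2:5][CH:4]=[O:3])[CH:7]=[CH2:8]`, the list of bonds that change, and the statement that the six reacting atoms form a boat-shaped ring at the saddle point. It could see no energy, no length and no bond order. The drawings themselves say a good deal. O3 links the vinyl unit C4, C5 to the allyl unit C8, C7, C9, and the trimethylsilyl group stands on C9. In the product C5-C9 is a new bond and O3-C8 is lost. C4-O3 rises to a double bond, as does C8-C7, while C5-C4 drops to a single bond, as does C7-C9. The silyl-bearing carbon thereby becomes a stereocentre that carries a vinyl group and the aldehyde side chain.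

For the barrier, the forecaster reasoned from a chair-shaped path of the unsubstituted parent and added a penalty for the boat. It thought that penalty should be somewhat reduced here, since a cis substituent at the allyl terminus would have to sit pseudoaxial in a chair. For the geometry, the forecaster expected breaking to run slightly in front of forming. The new carbon-carbon contact should be long, it argued, because a boat would spread the termini apart. The forecaster assumed similar bond orders on the two bonds and concluded that the transition state would be central.

Geometry comes before energy. The optimised saddle point, which carries a single imaginary frequency of 399i cm-1, has C5-C9 measuring 2.49 Å at the transition state, against C5-C9 measuring 1.54 Å at the product end of the path. On this distance, the blind forecast of 2.30 Å for C5-C9 at the transition state is 0.19 Å shorter than the calculated value. The ether bond starts with O3-C8 measuring 1.42 Å at the reactant end of the path and the saddle point shows O3-C8 measuring 1.97 Å at the transition state. The forecast of 1.95 Å for O3-C8 is 0.02 Å shorter than the calculated value and counts as a hit.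

How far has each bond come at that point? A convention is needed for this: charges are IAO charges and bond orders are Wiberg bond orders in the IAO basis, at B3LYP-D3(BJ)/def2-SVP. The calculation assigns a bond order of 0.27 for C5-C9 at the transition state and a bond order of 0.39 for O3-C8. Expressed as progress, C5-C9 has made 27% of its change in bond order, whereas O3-C8 has made 58% of its change in bond order. For the pair as a whole, the two forming and breaking bonds have made 43% of their change in bond order on average. Regarding the place of the saddle point on the path, the blind forecast that the transition state would be central holds: the saddle point is central.

The energies remain, and they too need a convention: energies are given in enthalpy at ωB97M-V/def2-TZVP//B3LYP-D3(BJ)/def2-SVP in the gas phase, unless something else is named, and a barrier is counted from the reactant at its lowest located minimum. This step's numbers are for its boat transition state, which lies above the chair. The rearrangement comes with a -18.2 kcal/mol reaction energy in enthalpy between the separate, relaxed molecules of the two sides at ωB97M-V/def2-TZVP//B3LYP-D3(BJ)/def2-SVP in the gas phase. The choice of functional matters for the climb, and one alternative gives a barrier of 28.6 kcal/mol in enthalpy above the reactant at its lowest located minimum at B3LYP-D3(BJ)/def2-TZVP//B3LYP-D3(BJ)/def2-SVP in the gas phase. The reference method yields a barrier of 36.4 kcal/mol in enthalpy above the reactant at its lowest located minimum at ωB97M-V/def2-TZVP//B3LYP-D3(BJ)/def2-SVP in the gas phase. Against that value, the blind forecast of 33.0 kcal/mol for the barrier in enthalpy above the reactant at its lowest located minimum at ωB97M-V/def2-TZVP//B3LYP-D3(BJ)/def2-SVP in the gas phase lies 3.4 kcal/mol under the calculated value.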